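We begin with the drawing on the board: `[O:7]=[c:3]1[n:9]([c:10](/[CH:8]=C/c2ccc([N+](=O)[O-])o2)nc2ccsc12)-[c:4]1[cH:6]ccc[c:2]1[Cl:1]`. We start at the nitro group and step onto the furan ring that carries it. From the opposite side of that furan we follow the alkene out to C8, and C8 is bonded to C10. C10 belongs to a pyrimidinone ring fused to a thiophene ring. Between C10 and C3 sits N9, and N9 carries a chlorophenyl ring through C4, which makes N9-C4 the moving part. The neural network potential OrbMol v2 supplied energies and structures. Now we look at the joint itself. No bond forms or breaks: this is the passage of two linked aromatic rings through a common plane. Around N9-C4, C3 bears a carbonyl oxygen, C10 bears an alkene or imine carbon, C6 bears a hydrogen and C2 bears a chlorine. Going through the plane brings C10 past C6 and C3 past C2. Only this passage was computed, not the one that brings C10 past C2.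

The forecaster, with only the drawing and the motion in hand, saw N9 held between two substituted neighbours and judged that flatness earned almost no reward, as the nitrogen lone pair was tied up in the amide-like ring. The start was therefore taken to lie close to perpendicular, with a small tilt from the mutual repulsion of the chlorine and the carbonyl oxygen and from the unsymmetrical vinyl arm. In the flat form the forecaster had the chlorine squeezing past O7 while H6 squeezed past the region of C8, and counted this the easier passage, as the chlorine met a slim oxygen rather than the substituted vinyl group. Both of those atoms were electron-rich, however, and the forecaster still saw them clashing, while the hydrogen side pressed on a vinyl arm that could bend out of the way. Relief was sought in splaying the exocyclic angles at N9 and C4, some buckling at N9, and bending of the carbonyl and carbon-chlorine bonds. These relaxations were thought to trim the peak and still leave a substantial barrier, on a par with slowly interconverting atropisomers, and the forecaster committed to a figure on that basis.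

We now put the calculation on the board and read it point by point along the path. What does the twist do? At the outset the twist about N9-C4 is about 70°, at the top 7°, at the finish about 75°. On the twist at the start the forecaster named 85°, which is about 15° too wide. Then we look at what holds still and what gives. N9-C4 stays at 1.43 Å throughout. The angle C3-N9-C4 runs from 115° at the outset to 125° at the top and to 115° at the finish. We now read the remaining geometry. The torsion C10-N9-C4-C2 is -177° at the top. On the edge where C10 faces C6, the closest contact at the top is C8···H6 at 2.35 Å. At the top, where C3 meets C2, O7···Cl1 is down to 2.77 Å. How much does the passage cost? The zero is the first minimum, in gas-phase electronic energy. The path demands a climb of 29.6 kcal/mol to the saddle point. A single initial conformer underlies the barrier. The guess for the barrier, 22.0 kcal/mol, proved 7.6 kcal/mol too low. End minus start comes to 0.2 kcal/mol, and the two count as level. The potential imitates ωB97M-V/def2-TZVPD.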